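Groups at the reacting atoms, straight from the drawing: `CCCC[N+:4]([B-:5](F)(F)[CH2:7][CH:2]=[CH2:3])=[CH2:8]>>CCCC[N:4]([B:5](F)F)[CH2:8][CH2:3][CH:2]=[CH2:7]`.

As drawn, from left to right, this step is a transfer of the allyl group from boron to the imine carbon within the adduct of an allylborane with an imine, over a ring of six, giving an aminoborane.

In the reactant, N4 carries the formal plus charge and B5 the formal minus charge, and the two atoms are bonded to each other. N4 also bears an unbranched butyl chain and a double bond to C8, a methylene end with two hydrogens. B5 also bears two fluorines and the allyl group, attached through its methylene carbon C7. C7 is joined to C2, which has one hydrogen, and C2 is double-bonded to the terminal methylene carbon C3. C3-C8 forms, joining the outer end of the allyl group to the imine carbon. C7-B5 breaks, and the allyl group leaves boron. C2-C7 rises to a double bond, which makes C7 the new terminal methylene carbon, and C3-C2 drops to a single bond. N4-C8 drops to a single bond as well. In the product, neither N4 nor B5 has a formal charge, and B5 is bonded to N4 and two fluorines alone.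

Nothing was optimised in a solvent model: the gas-phase geometries are kept, and the energy in such a model is computed on them as they are; the barriers told here are electronic energies, all at B3LYP-D3(BJ)/def2-SVP; each barrier stands above the reactant at its lowest located minimum. The path computed for this step runs through the boat saddle point. From the gas phase to a conductor-like polarizable continuum model of acetonitrile this step's barrier goes from 11.3 kcal/mol to 14.0 kcal/mol; that makes a shift of +2.7 kcal/mol. Among the steps counted for the class, 81 in all, the same change of medium shifts the barrier by +2.1 kcal/mol in the median, and by +0.9 kcal/mol to +3.2 kcal/mol in eight of ten; this step belongs to those counted and lies within that span. If a further step of this class is in question, the estimate of the barrier in the conductor-like model of acetonitrile is the value in the gas phase plus 2.1 kcal/mol; that estimate has a margin of 1.2 kcal/mol, the farthest that the span runs from its median; the margin tells how well the one medium's barrier can stand in for the other's, nothing on the continuum model's accuracy; more than half of the median shift is margin here (1.2 kcal/mol of 2.1 kcal/mol): the direction carries to a further step, the size much less so. Carried out on this step, the rule gives 11.3 kcal/mol plus 2.1 kcal/mol, that is 13.4 kcal/mol, while the conductor-like model of acetonitrile gives 14.0 kcal/mol, a distance of 0.6 kcal/mol, inside the margin; had nothing been added, 2.7 kcal/mol would lie between the two.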